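In `[BH3-:5][NH3+:6].CN(C)c1ccc([CH:9]=[O:1])cc1>>[BH2:5][NH2:6].CN(C)c1ccc([CH2:9][OH:1])cc1`, the bonds to be made are H6-O1 and H5-C9, and the bonds to be broken are H6-N6 and B5-H5. As drawn, from left to right, this step is a transfer of two hydrogens from an amine borane to a carbonyl group.

The amine borane, `[BH3-:5][NH3+:6]`, carries nothing but hydrogen on its boron and its nitrogen: B5 bears three hydrogens, H5 among them, N6 bears three, H6 among them, and B5 and N6 are bonded directly to each other. As drawn, B5 has a formal negative charge and N6 a formal positive charge. The partner, `CN(C)c1ccc([CH:9]=[O:1])cc1`, is an aromatic aldehyde. Its carbonyl carbon C9 bears one hydrogen and the benzene ring and is joined to O1 by a double bond, and O1 bears no hydrogen. Para to the carbonyl group, the ring carries a dimethylamino group, whose nitrogen is bonded to two methyl groups and to the ring. That nitrogen, its methyl groups and the ring carbons carry no labels, and none of their bonds is on the list of changes.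

Each atom of the carbonyl group receives one hydrogen: H5 passes from B5 to C9, and H6 passes from N6 to O1. C9-O1 drops to a single bond. The step links no heavy atom of the amine borane to the aldehyde, and two separate molecules stand on the right, as on the left. In the alcohol `CN(C)c1ccc([CH2:9][OH:1])cc1`, C9 now bears two hydrogens, the ring and O1, and O1 bears the former H6. In `[BH2:5][NH2:6]`, B5 and N6 each bear two hydrogens, and neither atom has a formal charge.

Geometries from B3LYP-D3(BJ)/def2-SVP; on them electronic energies in the gas phase, barriers from the separated molecules. +3.5 kcal/mol: by so much this step's barrier moves from B3LYP-D3(BJ)/def2-SVP, 4.0 kcal/mol, to B3LYP-D3(BJ)/def2-TZVP, 7.5 kcal/mol. Of its class 34 steps are computed alike: for them that move has a median of +3.5 kcal/mol, and eight of ten lie between +3.1 kcal/mol and +4.0 kcal/mol: this step lies inside that span. For a next step of this class computed alike: add the class's median to the barrier at B3LYP-D3(BJ)/def2-SVP and allow for 0.5 kcal/mol: so near the sum came to the barrier at B3LYP-D3(BJ)/def2-TZVP in eight of ten or more of these steps. For this step too the sum came within the allowance: 7.5 kcal/mol, 0.0 kcal/mol from its barrier at B3LYP-D3(BJ)/def2-TZVP.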